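Start with what you can read off the drawing. The reactant `O=[c:8]1[n:7][cH:3]o[nH:1]1` is a ring of five atoms. N1 carries a hydrogen and sits between the ring oxygen and C8, the carbon that bears the outside oxygen. C3 carries a hydrogen too, and its neighbours are the same ring oxygen and N7. N7 in turn links C3 to C8. Now look at the product, `O=[C:8]=[N:7][CH:3]1O[NH:1]1`. What has happened? The bond N1-C3 forms, and with the oxygen that both atoms already share this closes a ring of three atoms. The bond N1-C8 breaks, and C8 is left in a chain, doubly bonded to its oxygen and to N7. The four reacting atoms N1, C3, N7 and C8 make up a ring of four at the transition state.

What would you guess from the structures alone? A forecaster who saw only the drawings reasoned as follows. It reasoned that N1 is kept close to C3 by the shared oxygen, so that N1-C3 could start to form while N1-C8 is still there. The cleavage was expected to come only once C3 becomes tetrahedral and the electrons shift through N7. The forecaster pictured both changes crossing one transition state with no intermediate, so the path should run in one stage. The forecaster thought that taking apart a flat, delocalised ring and building a three-membered one would be costly. It reasoned that the new chain would not pay this back, so the product should lie above the reactant and the transition state should come late. From the same cost the forecaster guessed its value for the barrier.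

Now walk along the path. Two conventions before any number. On energies, barriers are counted from the minimum at the reactant end of the path; unless something else is named they are given in electronic energy, in the gas phase, at B3LYP-D3(BJ)/def2-SVP. On bonding, by bond order is meant the Wiberg bond order in the IAO basis.

Where is the top of the climb? In the calculation the transition state lies at 43% of the stretch of the path in which the bonds change. The height there comes out as a 75.5 kcal/mol barrier in electronic energy above the minimum at the reactant end of the path at B3LYP-D3(BJ)/def2-SVP in the gas phase. On the same geometry the second method yields a 73.6 kcal/mol barrier in electronic energy above the minimum at the reactant end of the path at ωB97M-V/def2-TZVP//B3LYP-D3(BJ)/def2-SVP in the gas phase. As for the height, the blind forecast of 55.0 kcal/mol for the barrier in electronic energy above the minimum at the reactant end of the path at B3LYP-D3(BJ)/def2-SVP in the gas phase was 20.5 kcal/mol too low. On the position of the saddle point, the blind forecast that the transition state would be late does not hold: judged by how far the bond changes have come, the transition state is central.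

Step just past the top and look at the two bonds that N1 has to C3 and C8: at 51% of the stretch of the path in which the bonds change the electronic energy at B3LYP-D3(BJ)/def2-SVP in the gas phase is 73.9 kcal/mol above the minimum at the reactant end of the path, with N1-C3 at 1.64 Å (bond order 0.65), N1-C8 at 1.75 Å (0.54). Keep your eye on the same two distances and go on to the end of the stretch. How do the atoms stand when the bond changes are all but over? There, at 98% of that stretch the energy is 44.8 kcal/mol, with N1-C3 at 1.44 Å (bond order 0.95), N1-C8 at 2.11 Å (0.12).

Is there a resting place anywhere on the way? The blind forecast that the path would run in one stage holds: the path has a single stage. That leaves the sequence of the two bonds at N1, where the forecast that N1-C3 would change before N1-C8 along the path has the numbers leaning in its favour: just past the top they put N1-C3 ahead, though not by enough on every measure for a firm call.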